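A: The forecaster pictured `COc1cccc([C@@H:8]([CH3:6])[O:1][CH:5]=[O:7])c1>>COc1cccc([CH:8]=[CH2:6])c1.[O:1]=[CH:5][OH:7]` as one thermal motion through a cyclic arrangement of six atoms.

B: What name does the step go by?

A: As drawn, from left to right, this step is an ester pyrolysis (syn elimination of an acid from a carboxylic or carbonic ester).

B: Read me the structure before we go on. What sits where?

A: C8 carries the methyl carbon C6, the ester oxygen O1 and a ring with a methoxy group meta to C8. C5 is the carbon of the formate group, and O7 is its carbonyl oxygen. H6 is one of the three hydrogens on C6.

B: Which bonds have to change as drawn?

A: H6-O7 forms, while H6-C6 and C8-O1 break. C6-C8 rises to a double bond, O1-C5 rises to a double bond, and C5-O7 drops to a single bond.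

B: How did the forecaster get from there to a barrier?

A: The forecaster pictured O1 letting go of C8 while O7 reached over for H6. The forecaster reasoned that a carbon-oxygen bond and a carbon-hydrogen bond must both be largely broken. It reasoned that little compensation would come from the new oxygen-hydrogen and pi bonds.

B: What help could the ring give?

A: The ring on C8 should take up positive charge as the carbon-oxygen bond stretches, and that should make the cost lower than for a simple alkyl ester. The forecaster thought the meta methoxy group would give little direct help.

B: And the shape of the saddle point?

A: H6 should stand roughly midway between C6 and O7. The transition state would sit centrally along the path, neither clearly like the reactant nor clearly like the product. The forecaster guessed a barrier height and a length for each of the two bonds to H6.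

B: Now the calculation. Take the bond from C6 to H6.

A: The computed path has H6-C6 measuring 1.10 Å at the reactant end of the path and H6-C6 measuring 1.24 Å at the transition state. The forecast of 1.32 Å for H6-C6 is 0.08 Å longer than the calculated value and counts as a hit.

B: And the oxygen side of that hydrogen?

A: Counted from the other end, the path has H6-O7 measuring 0.98 Å at the product end of the path and H6-O7 measuring 1.43 Å at the transition state. The forecast of 1.30 Å for H6-O7 is 0.13 Å shorter than the calculated value.

B: What of the carbon-oxygen bond on C8?

A: In the optimised structures, the path shows C8-O1 measuring 1.46 Å at the reactant end of the path and C8-O1 measuring 2.22 Å at the transition state.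

B: Lengths alone leave open how far each bond has come. What do the bond orders say?

A: One convention for this: by bond order is meant the Wiberg bond order in the IAO basis, by charge the IAO charge, at B3LYP-D3(BJ)/def2-SVP. The saddle point has an H6-O7 bond order of 0.28 at the transition state, an H6-C6 bond order of 0.56 and a C8-O1 bond order of 0.24. The three heavy-atom bonds of the ring stand at a C6-C8 bond order of 1.30, an O1-C5 bond order of 1.49 and a C5-O7 bond order of 1.47.

B: In terms of progress?

A: H6-O7 stands at 35% of its change in bond order, and H6-C6 stands at 42% of its change in bond order. C8-O1 stands at 73% of its change in bond order. The three forming and breaking bonds have made 50% of their change in bond order on average. The blind forecast that the transition state would be central holds: this is a central transition state.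

B: Is there any intermediate along the way, and how do the oxygens carry charge?

A: The path has a single stage. O1 has a charge of -0.35 e on O1 at the reactant end of the path and a charge of -0.52 e on O1 at the transition state. O7 has a charge of -0.43 e on O7 at the reactant end of the path and a charge of -0.49 e on O7 at the transition state.

B: On to the energies. Where does the step end up?

A: Energies are given in electronic energy with zero-point energy at M06-2X/def2-TZVP//B3LYP-D3(BJ)/def2-SVP in the gas phase, unless something else is named, and a barrier is counted from the reactant at its lowest located minimum. The step as drawn comes with a reaction energy in electronic energy with zero-point energy between the separate, relaxed molecules of the two sides at M06-2X/def2-TZVP//B3LYP-D3(BJ)/def2-SVP in the gas phase that comes to 14.9 kcal/mol.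

B: Does a surrounding medium move the climb?

A: Going from the gas phase to a conductor-like polarizable continuum model of acetonitrile at B3LYP-D3(BJ)/def2-SVP, in electronic energy, lowers the barrier, counted from the reactant at its lowest located minimum, by 2.6 kcal/mol. Going from the gas phase to a conductor-like polarizable continuum model of toluene at B3LYP-D3(BJ)/def2-SVP, in electronic energy, lowers the barrier, counted from the reactant at its lowest located minimum, by 1.4 kcal/mol.

B: And how high is the barrier itself?

A: On the geometries optimised at B3LYP-D3(BJ)/def2-SVP, the saddle point's and those of the minima on both sides, the barrier in electronic energy with zero-point energy above the reactant at its lowest located minimum in the gas phase comes to 38.2 kcal/mol at B3LYP-D3(BJ)/def2-SVP, 41.6 kcal/mol at PBE0-D3(BJ)/def2-SVP, 40.1 kcal/mol at PBE0-D3(BJ)/def2-TZVP, 45.0 kcal/mol at ωB97X-D/def2-SVP and 46.9 kcal/mol at M06-2X/def2-TZVP. The blind forecast of 40.0 kcal/mol for the barrier in electronic energy with zero-point energy above the reactant at its lowest located minimum at M06-2X/def2-TZVP//B3LYP-D3(BJ)/def2-SVP in the gas phase lies 6.9 kcal/mol under the calculated value.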